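Which bonds are made and lost in the step `COC[CH2:5][CH2:4][O:1][C:2](SC)=[S:8]>>COC[CH:5]=[CH2:4].CS[C:2](=[O:1])[SH:8]`, and where does this step stand among the steps of its class?

On the reactant side, C4 is a methylene carbon bonded to O1, and its neighbour C5 carries the hydrogen H5 and a methoxymethyl group. O1 links C4 to C2, and C2 bears the thione sulfur S8 and a methylsulfanyl group.

The step drawn here, read from left to right, is a Chugaev elimination.

The reactant `COC[CH2:5][CH2:4][O:1][C:2](=[S:8])SC` is the methyl xanthate ester of a three-carbon alcohol with a methoxy group on its terminal carbon. The product side holds two molecules: the alkene `[CH2:4]=[CH:5]COC`, allyl methyl ether, and `CS[C:2](=[O:1])[SH:8]`, in which C2 carries O1 as a carbonyl oxygen and S8 as a thiol sulfur. At the transition state the reacting atoms form a ring of six atoms. H5 passes from C5 to S8: the H5-S8 bond forms and H5-C5 breaks. C4-O1 breaks as well, which parts the two molecules. C5-C4 rises to a double bond, O1-C2 rises to a double bond, and C2-S8 drops to a single bond.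

By reaction energy is meant the difference between the separate, relaxed molecules of the two sides; one set of geometries, optimised at B3LYP-D3(BJ)/def2-SVP, serves both levels; the energies are electronic, in the gas phase.

This step's reaction energy is 17.5 kcal/mol at B3LYP-D3(BJ)/def2-SVP and 12.2 kcal/mol at B3LYP-D3(BJ)/def2-TZVP, a shift of -5.3 kcal/mol.

Over 148 counted steps of this class, the median shift is -5.9 kcal/mol and eight of ten fall between -7.3 kcal/mol and -5.0 kcal/mol; among those counted, this step lies inside that span.

Given a further step of the class, take 5.9 kcal/mol off the value at B3LYP-D3(BJ)/def2-SVP, and the result estimates its reaction energy at B3LYP-D3(BJ)/def2-TZVP, with a margin of 1.4 kcal/mol (how far the span above reaches from its median); what the margin covers is the shift's spread among the counted steps, not the error of either level.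

This step by the rule: 17.5 kcal/mol less 5.9 kcal/mol comes to 11.6 kcal/mol; the value computed at B3LYP-D3(BJ)/def2-TZVP is 12.2 kcal/mol; the difference, 0.6 kcal/mol, is inside the margin.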